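Two cyano groups and a carbonyl group are what catch the eye on this small ring: `N#CC[C:6]1=[CH:3][C:1](=O)[C@H:4]1C#N>>N#CC/[C:6]([CH:3]=[C:1]=O)=[CH:4]\C#N`. The step drawn here, read from left to right, is an electrocyclic ring opening of a cyclobutenone to a vinylketene.

The reactant is built on a four-membered carbon ring. C1 is the carbonyl carbon, with its oxygen outside the ring. C3 carries one hydrogen; it is joined to C1 by a single bond and to C6 by the ring double bond. C6 carries a cyanomethyl group, a methylene with a cyano group on it, so this cyano group stands one carbon away from the ring. C4 is the saturated ring carbon. It bears one hydrogen and a cyano group directly, it is joined to both C1 and C6, and it is the one stereocentre in the molecule as drawn. The carbonyl carbon and the carbon with the directly attached cyano group are therefore neighbours in the ring, linked by C1-C4.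

All four ring bonds change in this step. C1-C4 breaks, and the ring is open. C1-C3 rises to a double bond. C6-C4 rises to a double bond. C3-C6 drops to a single bond.

The product is an open chain with two new double bonds. One end of it is a ketene: C1 now bears its oxygen and a double bond to C3. The other new feature is an alkene at C6-C4, where C4 bears its hydrogen and its cyano group, drawn cis to the cyanomethyl group on C6. The stereocentre at C4 is gone.

B3LYP-D3(BJ)/def2-SVP for energies, geometries and harmonic frequencies alike, an ideal gas at 298.15 K and 1 atm; in this class one molecule passes through the saddle point, and barriers count from the minimum at the reactant end of the path. Added here are the changes in zero-point energy and thermal enthalpy and the entropy term, which is minus the temperature times the change in entropy. A correction of -1.6 kcal/mol leads from 17.0 kcal/mol in electronic energy to 15.4 kcal/mol in free energy. One molecule keeps its translation and nearly all its rotation: the entropy term alone comes to -0.1 kcal/mol. In the 96 reactions counted for this class the median correction is -1.4 kcal/mol, four in five from -2.0 kcal/mol to -1.0 kcal/mol; here it lies inside that range. A margin of 0.6 kcal/mol around the electronic barrier less 1.4 kcal/mol took in at least four in five of these reactions: keep it for a further reaction. 17.0 kcal/mol less 1.4 kcal/mol leaves 15.6 kcal/mol; computed: 15.4 kcal/mol; the gap, 0.2 kcal/mol, lies inside the margin.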